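`O=[C:2]1[CH2:8][C@:3](c2ccco2)(C(F)(F)F)[O:1]1`

Start at C3: it carries a furan ring and a trifluoromethyl group, and it is bonded to the ring oxygen O1 and to the methylene carbon C8. Next door, C2 is the carbonyl carbon, joined to O1 and C8, so O1, C2, C8 and C3 close a four-membered ring. The step as drawn is `O=[C:2]1[CH2:8][C@:3](c2ccco2)(C(F)(F)F)[O:1]1>>O=[C:2]=[O:1].FC(F)(F)[C:3](c1ccco1)=[CH2:8]`.

As drawn, from left to right, this step is a loss of carbon dioxide from a beta-lactone ([2+2] cycloreversion to an alkene).

Two ring bonds break, C8-C2 and C3-O1. C8-C3 rises to a double bond in the alkene, and O1-C2 rises to a double bond in carbon dioxide.

The forecaster reasoned that the carbon-oxygen bond at C3 would stretch ahead of the carbon-carbon bond. It expected partial positive charge on C3 at the saddle point and partial negative charge on the departing fragment. The furyl ring should share that positive charge and pull the barrier down. The trifluoromethyl group should push the other way, and the forecaster judged that the two effects would partly cancel. The forecaster concluded that the barrier would sit somewhat below that of a bare four-membered lactone. It argued that two sigma bonds breaking in one step should still weigh on the barrier. The forecaster expected ring opening, the very stable carbon dioxide and an alkene conjugated with the furyl ring to outweigh the two lost sigma bonds and the cost of a trifluoromethyl group on an alkene carbon. The forecaster concluded that the step should be clearly downhill on electronic energy alone.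

Now for real figures. Unless something else is named, an energy here is an electronic energy at ωB97M-V/def2-TZVP on geometries from B3LYP-D3(BJ)/def2-SVP in the gas phase, and a barrier is counted from the reactant at its lowest located minimum. The calculation gives this saddle point a 39.0 kcal/mol barrier in electronic energy above the reactant at its lowest located minimum at ωB97M-V/def2-TZVP//B3LYP-D3(BJ)/def2-SVP in the gas phase. As for the height of the barrier, the blind forecast of 36.0 kcal/mol for the barrier in electronic energy above the reactant at its lowest located minimum at ωB97M-V/def2-TZVP//B3LYP-D3(BJ)/def2-SVP in the gas phase came out 3.0 kcal/mol too low.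

Now the same saddle point, one kind of energy at a time. Next comes a 36.9 kcal/mol barrier in electronic energy with zero-point energy above the reactant at its lowest located minimum at ωB97M-V/def2-TZVP//B3LYP-D3(BJ)/def2-SVP in the gas phase. After that stands a 37.2 kcal/mol barrier in enthalpy above the reactant at its lowest located minimum at ωB97M-V/def2-TZVP//B3LYP-D3(BJ)/def2-SVP in the gas phase. One further correction gives a 36.7 kcal/mol barrier in free energy (harmonic, 1 atm) above the reactant at its lowest located minimum at ωB97M-V/def2-TZVP//B3LYP-D3(BJ)/def2-SVP in the gas phase. Its partner on the other standard state is a 36.7 kcal/mol barrier in free energy (harmonic, 1 M) above the reactant at its lowest located minimum at ωB97M-V/def2-TZVP//B3LYP-D3(BJ)/def2-SVP in the gas phase.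

The treatment of low modes after Grimme gives each vibration an entropy between that of a harmonic oscillator and that of a free rotor, closer to the rotor the softer the vibration, while zero-point energy and enthalpy stay harmonic. With that treatment the saddle point carries a 36.6 kcal/mol barrier in free energy (low modes after Grimme, 1 atm) above the reactant at its lowest located minimum at ωB97M-V/def2-TZVP//B3LYP-D3(BJ)/def2-SVP in the gas phase. The figure for my notebook is a 36.6 kcal/mol barrier in free energy (low modes after Grimme, 1 M) above the reactant at its lowest located minimum at ωB97M-V/def2-TZVP//B3LYP-D3(BJ)/def2-SVP in the gas phase.

That leaves where the step leads. The calculation puts the products at a -15.8 kcal/mol reaction energy in electronic energy between the minima at the two ends of the path at ωB97M-V/def2-TZVP//B3LYP-D3(BJ)/def2-SVP in the gas phase. Beside it stands a -18.9 kcal/mol reaction energy in electronic energy between the minima at the two ends of the path at B3LYP-D3(BJ)/def2-SVP in the gas phase. The third figure is a -12.9 kcal/mol reaction energy in electronic energy between the separate, relaxed molecules of the two sides at ωB97M-V/def2-TZVP//B3LYP-D3(BJ)/def2-SVP in the gas phase. The blind forecast of -17.0 kcal/mol for the reaction energy in electronic energy between the separate, relaxed molecules of the two sides at ωB97M-V/def2-TZVP//B3LYP-D3(BJ)/def2-SVP in the gas phase came out 4.1 kcal/mol too low.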